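Which bonds change in the step `COC(=O)[c:1]1nc[cH:6][n:4][n:2]1.COC[C:7]#[CH:8]>>COC[c:7]1[cH:6]cn[c:1](C(=O)OC)[cH:8]1.[N:4]#[N:2]`, and where does this step stand in its class?

The ester group, a carbonyl carbon bearing a methoxy oxygen, sits on C1 of the ring of `COC(=O)[c:1]1nc[cH:6][n:4][n:2]1`, and the ring atoms next to C1 are N2 and an unlabelled nitrogen. C6 carries one hydrogen and has N4 on one side and an unlabelled ring carbon, also bearing one hydrogen, on the other. In `[CH:8]#[C:7]COC` the methoxymethyl group sits on C7, and C8 is the end of the alkyne, carrying one hydrogen. The step drawn here, read from left to right, is a Diels-Alder reaction of a triazine or pyridazine with an alkyne in which dinitrogen leaves in the same kinetic step. From the saddle point the path followed at this level leads down to the aromatic ring and dinitrogen and passes the bicyclic adduct's geometry without stopping at a minimum.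

The triazine is a six-membered ring of three carbons and three nitrogens, with N2 and N4 as direct neighbours. The other reactant is an open-chain ether whose C8-C7 bond is drawn triple. On the product side stand two molecules: the pyridine `COC[c:7]1[cH:6]cn[c:1](C(=O)OC)[cH:8]1` and dinitrogen, `[N:4]#[N:2]`. Two bonds form, C1-C8 and C6-C7. Two bonds break, C1-N2 and N4-C6. The pyridine ring is six-membered and holds one nitrogen: it runs from C1 to C8, on to C7 and C6, then through the unlabelled carbon and the unlabelled nitrogen back to C1. In this ring C8 lies between C1 and C7, and C8-C7 is a ring bond. N2 and N4 have no carbon partner in the product, and N2-N4 is drawn as a triple bond.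

One set of geometries, optimised at B3LYP-D3(BJ)/def2-SVP, serves both levels; all energies are electronic energies in the gas phase; each reaction energy is taken between the separate, relaxed molecules of the two sides. The reaction energy of this step is -107.2 kcal/mol at M06-2X/def2-TZVP, -108.2 kcal/mol at ωB97M-V/def2-TZVP: a shift of -1.0 kcal/mol. Over 156 counted steps of this class, the shift has a median of -1.3 kcal/mol, eight of ten from -2.0 kcal/mol to -0.8 kcal/mol; among those counted, this step lies inside that span. For a further step in this class, the reaction energy at ωB97M-V/def2-TZVP is estimated as the one at M06-2X/def2-TZVP less 1.3 kcal/mol, allowing 0.7 kcal/mol, as far as that span reaches from the median; it is the shift's spread that the margin measures: how near either level comes to the true value is another matter. On this step: -107.2 kcal/mol less 1.3 kcal/mol gives -108.5 kcal/mol; at ωB97M-V/def2-TZVP the calculation gives -108.2 kcal/mol, a gap of 0.3 kcal/mol, inside the margin.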